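Question: for the cycloaddition `Cl[c:4]1o[cH:8][cH:9][cH:3]1.CC(=O)/[CH:2]=[CH:6]/Cl>>CC(=O)[C@@H:2]1[C@:4]2(Cl)O[C@@H:8]([CH:9]=[CH:3]2)[C@H:6]1Cl`, what is meant by the barrier, and which numbers can be quoted for its one saddle point?

Answer. Begin with the structures as drawn. The furan `Cl[c:4]1[cH:3][cH:9][cH:8]o1` carries a chlorine on C4, next to the ring oxygen; C8, on the other side of that oxygen, bears a hydrogen, as do C3 and C9. In the alkene `CC(=O)/[CH:2]=[CH:6]/Cl` the acetyl group sits on C2 and a chlorine on C6. Two bonds form, C4-C2 and C8-C6. C3-C9 rises to a double bond, while C2-C6, C3-C4 and C8-C9 drop to single bonds. The product `CC(=O)[C@H:2]1[C@H:6](Cl)[C@@H:8]2[CH:9]=[CH:3][C@@:4]1(Cl)O2` is bicyclic, with the oxygen bridging C4 and C8. At the transition state the reacting atoms form a ring of six, and its shape is exo, with the enone s-cis.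

How high is the saddle point, and counted from where? A convention comes before any energy: what follows is electronic energy at ωB97M-V/def2-TZVP on geometries from B3LYP-D3(BJ)/def2-SVP in the gas phase wherever nothing else is named, with each barrier counted from the separated molecules. Under it the calculation gives a barrier of 19.9 kcal/mol in electronic energy above the separated molecules at ωB97M-V/def2-TZVP//B3LYP-D3(BJ)/def2-SVP in the gas phase.

What does the choice of starting point do? The two partners can also meet in a complex ahead of the saddle point. Taking that complex as the zero, the same saddle point stands at a barrier of 26.5 kcal/mol in electronic energy above the complex of the two partners at ωB97M-V/def2-TZVP//B3LYP-D3(BJ)/def2-SVP in the gas phase. At the level of the geometries themselves, counted from the complex of the two partners the barrier in electronic energy at B3LYP-D3(BJ)/def2-SVP in the gas phase is 9.3 kcal/mol higher than counted from the separated molecules. One caution: in a basis of this size each partner borrows the other's basis functions once the two are close, which lowers the complex and the transition state by a few kcal/mol against the separated molecules (basis-set superposition).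

What do other levels give on the same geometries? Set side by side, the barrier in electronic energy above the separated molecules in the gas phase, always with the saddle point and the minima on both sides as optimised at B3LYP-D3(BJ)/def2-SVP, comes to 15.2 kcal/mol at B3LYP-D3(BJ)/def2-SVP, 12.4 kcal/mol at PBE0-D3(BJ)/def2-SVP, 15.9 kcal/mol at PBE0-D3(BJ)/def2-TZVP, 19.9 kcal/mol at ωB97X-D/6-311+G(d,p) and 19.9 kcal/mol at ωB97M-V/def2-TZVP. Each can be held against the level of the geometry. In the small basis, going from B3LYP-D3(BJ)/def2-SVP to PBE0-D3(BJ)/def2-SVP//B3LYP-D3(BJ)/def2-SVP, in electronic energy in the gas phase, lowers the barrier, counted from the separated molecules, by 2.8 kcal/mol. With the triple-zeta basis, going from B3LYP-D3(BJ)/def2-SVP to PBE0-D3(BJ)/def2-TZVP//B3LYP-D3(BJ)/def2-SVP, in electronic energy in the gas phase, moves the barrier, counted from the separated molecules, by 0.7 kcal/mol, which counts as about the same. For the range-separated functional, going from B3LYP-D3(BJ)/def2-SVP to ωB97X-D/6-311+G(d,p)//B3LYP-D3(BJ)/def2-SVP, in electronic energy in the gas phase, raises the barrier, counted from the separated molecules, by 4.6 kcal/mol.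

What does a surrounding medium do to the number? For acetonitrile, going from the gas phase to the SMD (solvation model based on density) continuum model of acetonitrile at B3LYP-D3(BJ)/def2-SVP, in electronic energy, lowers the barrier, counted from the separated molecules, by 1.1 kcal/mol. For toluene in the one model, going from the gas phase to a conductor-like polarizable continuum model of toluene at B3LYP-D3(BJ)/def2-SVP, in electronic energy, moves the barrier, counted from the separated molecules, by 0.5 kcal/mol, which counts as about the same. For toluene in the other model, going from the gas phase to the SMD (solvation model based on density) continuum model of toluene at B3LYP-D3(BJ)/def2-SVP, in electronic energy, moves the barrier, counted from the separated molecules, by 0.2 kcal/mol, which counts as about the same.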